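`CCOc1cnc[c:4]([N:2]=[N+:6]=[N-:7])[n:9]1`

The one bond to be made is N9-N7, and the drawing marks none to be broken: `CCOc1cnc[c:4]([N:2]=[N+:6]=[N-:7])[n:9]1>>CCOc1cnc[c:4]2[n:2][n:6][n:7][n:9]12`. The step drawn here, read from left to right, is an azide-tetrazole ring closure.

Take nothing on trust and read the atoms one by one. The reactant has a six-membered ring that holds two nitrogens and carries an ethoxy group. N9 is one of those ring nitrogens, and the other stands opposite it in the ring. The ethoxy group sits on one neighbour of N9, and the other neighbour is C4. C4 bears the azide chain, in which N2 is bonded to C4 and to N6, while N6 is bonded to N2 and to N7. N7 ends the chain, has N6 as its sole neighbour and bears a formal negative charge, and N6 bears a formal positive one. In the product N7 and N9 are bonded, so a ring closes through C4, N2, N6, N7 and N9. That product, `CCOc1cncc2nnnn12`, has a five-membered ring with four nitrogens, fused to the six-membered ring. No atom leaves the molecule and none joins it, so the two ends of the arrow are isomers.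

A sceptic wants the terms fixed: by bond order is meant the Wiberg bond order in the IAO basis. Unless something else is named, barriers are counted from the minimum at the reactant end of the path and given in electronic energy, in the gas phase, at B3LYP-D3(BJ)/def2-SVP. The path has a single stage.

How far apart are N9 and N7 at the opening of the stretch, and how high is the energy there? 5% of the way along the stretch of the path in which the bonds change, the electronic energy at B3LYP-D3(BJ)/def2-SVP in the gas phase lies 15.8 kcal/mol above the minimum at the reactant end of the path; N9-N7 measures 2.39 Å (bond order 0.10). Where, on the way to the bond N9-N7, does the transition state lie? 56% of the stretch of the path in which the bonds change lies before the transition state. And how far has N9-N7 come at that saddle point? At the transition state the forming bond stands at 45% of its change in bond order; under 40% counts as early and over 60% as late, so it is central; the per cent of the stretch measures something else, the place on the way. How high is the saddle point at which N9-N7 is forming? The calculation gives a barrier of 24.4 kcal/mol in electronic energy above the minimum at the reactant end of the path at B3LYP-D3(BJ)/def2-SVP in the gas phase. Beside it stands a barrier of 23.4 kcal/mol in electronic energy above the minimum at the reactant end of the path at ωB97M-V/def2-TZVP//B3LYP-D3(BJ)/def2-SVP in the gas phase. At what place on the stretch does N9-N7 reach the middle of its change? N9-N7 reaches half of its change at 60% of the stretch of the path in which the bonds change. What does N9-N7 measure on the far side of the saddle point, and what is the energy there? 77% of the way along the stretch of the path in which the bonds change, the electronic energy at B3LYP-D3(BJ)/def2-SVP in the gas phase lies 21.4 kcal/mol above the minimum at the reactant end of the path; N9-N7 measures 1.64 Å (bond order 0.83). At 77% of that stretch the path is not yet at its end: the energy there lies 10.4 kcal/mol above the minimum at the product end of the path. In the calculation the step has a reaction energy that comes to 11.0 kcal/mol in electronic energy between the minima at the two ends of the path at B3LYP-D3(BJ)/def2-SVP in the gas phase.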